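The alkene `CC(C)/[CH:3]=[CH:8]/C` carries an isopropyl group on C3 and a methyl group on C8, each of these carbons also bears one hydrogen, and the two alkyl groups are drawn trans across the C8-C3 double bond. The peracid `C[C:10](=[O:1])[O:7][OH:2]` has a methyl group on C10, and C10 also bears a doubly bonded O1 and a singly bonded O7. O7 is joined to O2, and O2 bears H2. The whole reaction, with its named atoms, is `CC(C)/[CH:3]=[CH:8]/C.C[C:10](=[O:1])[O:7][OH:2]>>CC(C)[C@H:3]1[C@H:8](C)[O:2]1.C[C:10]([OH:1])=[O:7]`. The step drawn here, read from left to right, is an epoxidation of an alkene by a peracid (the Prilezhaev reaction).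

O2 is the atom that passes from the peracid to the alkene. As drawn on the left it is bonded to O7 and H2, and as drawn on the right it is bonded to C3 and C8. At O2 therefore O2-O7 and O2-H2 break, and C8-O2 and C3-O2 form. C8-C3 drops to a single bond. The hydrogen stays with the atoms of the peracid: H2-O1 forms, on the oxygen that was doubly bonded to C10. C10-O1 drops to a single bond, and O7-C10 rises to a double bond, so the two oxygens on C10 exchange their roles.

New in `CC(C)[C@H:3]1[C@H:8](C)[O:2]1` is a three-membered ring of C3, C8 and O2, in which C3 bears the isopropyl group, C8 bears the methyl group, and both carbons are drawn as stereocentres. New in `C[C:10]([OH:1])=[O:7]` is the hydrogen on O1, with O7 as the carbonyl oxygen.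

Geometries from B3LYP-D3(BJ)/def2-SVP; on them electronic energies in the gas phase, barriers from the separated molecules. Between B3LYP-D3(BJ)/def2-SVP and B3LYP-D3(BJ)/def2-TZVP this step's barrier moves by +1.8 kcal/mol: from 9.2 kcal/mol to 11.0 kcal/mol. The class's own record, 149 steps computed alike: a median move of +1.9 kcal/mol, eight of ten from +0.8 kcal/mol to +3.1 kcal/mol: this step lies inside that span. What to allow for on a next step of this class computed alike: 1.2 kcal/mol around the barrier at B3LYP-D3(BJ)/def2-SVP with the class's median added, as in eight of ten or more of these steps. For this step too the sum came within the allowance: 11.1 kcal/mol, 0.1 kcal/mol from its barrier at B3LYP-D3(BJ)/def2-TZVP.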